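In `C[Si](C)(C)[N:5]=[N+:8]=[N-:2]` the nitrogen N5 carries a trimethylsilyl group, N8 is the central nitrogen, and N2 is the free end of the chain of three nitrogens. In `C/[CH:6]=[CH:9]/[N+](=O)[O-]` the carbon C9 bears the nitro group and C6 bears a methyl group. In the product `C[C@H:6]1[N:2]=[N:8][N:5]([Si](C)(C)C)[C@@H:9]1[N+](=O)[O-]` the bonds N5-C9 and N2-C6 are new bonds, and C9-C6 and N5-N8 each drop to a single bond. The product contains a ring of five atoms, made of three nitrogens and two carbons.

The forecaster reasoned that the nitro group pulls electron density out of the alkene, and it reasoned that the carbon remote from the nitro group should then be the electrophilic site. The forecaster mistook the free end of the nitrogen chain for the nucleophilic one, which in an azide is the substituted nitrogen, and on that premise it expected the pairing as drawn to be the electronically matched one. The forecaster thought that the silyl group next to the nitro-bearing carbon would add some cost. On balance the barrier was expected to lie somewhat under that of an azide with a plain alkene. For the reaction energy the forecaster argued that trading two pi bonds for two sigma bonds should release energy, and it reasoned that the ring and the lost conjugation would take back a part.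

For what comes next, energies are given in electronic energy at ωB97M-V/def2-TZVP//B3LYP-D3(BJ)/def2-SVP in the gas phase, unless something else is named, and a barrier is counted from the separated molecules. At the saddle point, where the reacting atoms form a ring of five atoms, the calculation gives a 19.4 kcal/mol barrier in electronic energy above the separated molecules at ωB97M-V/def2-TZVP//B3LYP-D3(BJ)/def2-SVP in the gas phase. On this height: the blind forecast of 19.0 kcal/mol for the barrier in electronic energy above the separated molecules at ωB97M-V/def2-TZVP//B3LYP-D3(BJ)/def2-SVP in the gas phase lies 0.4 kcal/mol under the calculated value and counts as a hit. The two sides of the equation are joined by a reaction energy in electronic energy between the separate, relaxed molecules of the two sides at ωB97M-V/def2-TZVP//B3LYP-D3(BJ)/def2-SVP in the gas phase that comes to -28.2 kcal/mol. The blind forecast of -31.0 kcal/mol for the reaction energy in electronic energy between the separate, relaxed molecules of the two sides at ωB97M-V/def2-TZVP//B3LYP-D3(BJ)/def2-SVP in the gas phase lies 2.8 kcal/mol under the calculated value.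

The same saddle point can be quoted in other kinds of energy. As a start, going from electronic energy to electronic energy with zero-point energy at B3LYP-D3(BJ)/def2-SVP in the gas phase raises the barrier, counted from the separated molecules, by 1.4 kcal/mol. Next, going from electronic energy to enthalpy at B3LYP-D3(BJ)/def2-SVP in the gas phase moves the barrier, counted from the separated molecules, by 0.6 kcal/mol, which counts as about the same. After that, going from electronic energy to free energy (harmonic, 1 atm) at B3LYP-D3(BJ)/def2-SVP in the gas phase raises the barrier, counted from the separated molecules, by 15.7 kcal/mol. The standard state names the concentration or pressure at which every species is counted, commonly one mole per litre for dissolved species. With both the treatment of low modes and the standard state changed, the result is a 33.4 kcal/mol barrier in free energy (low modes after Grimme, 1 M) above the separated molecules at ωB97M-V/def2-TZVP//B3LYP-D3(BJ)/def2-SVP in the gas phase.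

The starting point of the count is the remaining choice. The two partners form a complex, and from it the saddle point stands as a 26.5 kcal/mol barrier in electronic energy above the complex of the two partners at ωB97M-V/def2-TZVP//B3LYP-D3(BJ)/def2-SVP in the gas phase.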